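`FC(F)(F)c1ccc([N:3]=[N+:8]=[N-:5])cc1.c1cc([C:2]#[CH:7])ccn1>>FC(F)(F)c1ccc(-[n:3]2[n:8][n:5][cH:7][c:2]2-c2ccncc2)cc1`

`N#CC[N:3]=[N+:8]=[N-:5].c1cc([C:2]#[CH:7])ccn1>>N#CC[n:3]1[n:8][n:5][cH:7][c:2]1-c1ccncc1`

Each of the two reactions drawn here, read from left to right, is a 1,3-dipolar cycloaddition of an azide to an alkyne.

The single change between the two structures is the group on N3. In the 4-(trifluoromethyl)phenyl member, N3 is attached directly to a benzene ring that carries a trifluoromethyl group at the para position. In the cyanomethyl member, N3 is attached to a methylene carbon, and that carbon carries a cyano group. Everything else in the starting materials is common to both reactions. Each azide has a chain of three nitrogens, with N3 bearing the group, N8 in the middle and N5 at the end. The alkyne partner is a pyridine ring with a terminal alkyne para to the ring nitrogen. Its C2 is attached to the pyridine ring, and its C7 is the end carbon, bearing a hydrogen.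

Two new bonds form in each reaction: N3-C2 and N5-C7. No bond is drawn as breaking. The changed group therefore sits directly on N3, an atom that gains a bond, while the trifluoromethyl group of the aryl ring stands further off. Each product is a five-membered triazole ring made up of N3, N8, N5, C7 and C2. The changed group stays on N3, the pyridine ring stays on the neighbouring C2, and C7 keeps its hydrogen.

Electronic energy and the gas phase apply to every barrier here; either member's barrier starts from the separated molecules; a gap is called only where it is larger than 1.0 kcal/mol; the geometries come from B3LYP-D3(BJ)/def2-SVP for both levels.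

The 4-(trifluoromethyl)phenyl member's barrier stands at 21.0 kcal/mol and the cyanomethyl member's at 19.5 kcal/mol at B3LYP/def2-SVP, a gap of 1.5 kcal/mol with the cyanomethyl member as the lower.

At B3LYP-D3(BJ)/def2-SVP, the 4-(trifluoromethyl)phenyl member has a barrier of 11.8 kcal/mol and the cyanomethyl member one of 11.5 kcal/mol; with 0.3 kcal/mol between the two, the barriers are too close to call.

From B3LYP/def2-SVP to B3LYP-D3(BJ)/def2-SVP the 4-(trifluoromethyl)phenyl member's barrier moves by -9.2 kcal/mol and the cyanomethyl member's by -8.0 kcal/mol; the gap between the two, counted as the cyanomethyl member's barrier less the 4-(trifluoromethyl)phenyl member's, changes from -1.5 kcal/mol to -0.3 kcal/mol, by 1.2 kcal/mol.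

Across 510 counted pairs of 385 reactions in this class, the median size of a barrier's move is 6.4 kcal/mol, that of a gap's move 0.6 kcal/mol; 1.4 kcal/mol or less is the move of eight gaps in ten; the order that is called at B3LYP/def2-SVP, in 263 pairs, stands at B3LYP-D3(BJ)/def2-SVP in 197, is turned round in 7 and is too close to call in 59; the count takes in this pair too.

Should a further pair of this class come up, take the gap at B3LYP/def2-SVP as the estimate of the gap at B3LYP-D3(BJ)/def2-SVP, usually to within 1.4 kcal/mol; a barrier by itself moves by 6.4 kcal/mol in the median, at least twice as far as a gap (0.6 kcal/mol); none of these numbers says how accurate either level is.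

For this pair the gap's move is 1.2 kcal/mol: within the 1.4 kcal/mol that covers eight cases of ten; the cyanomethyl member has the lower barrier at B3LYP/def2-SVP; at B3LYP-D3(BJ)/def2-SVP the two are too close to call.

How often such an estimate holds was counted on some computed cases of the class; for further cases it may hold less often.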